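How high is the barrier when the acyl azide `[N-:1]=[N+:2]=[N:3][C:4](=O)[c:9]1cccc(Cl)c1` loses dinitrogen and gives the isocyanate `O=C=Nc1cccc(Cl)c1`, and what does that barrier come to at each of three levels of theory?

C9-N3 is the one new bond, and two bonds break, C9-C4 and N3-N2. In the azide, the ring carbon C9 is bonded to the carbonyl carbon C4, and C4 carries the chain N3, N2, N1. In the isocyanate, C9 is bonded to N3 instead. C4-N3 rises to a double bond, and N2-N1 rises to a triple bond, which leaves `N#N` as a separate molecule. The chlorine stays on its ring carbon throughout.

The saddle point and the minima on both sides were optimised at B3LYP-D3(BJ)/def2-SVP, and every other level here is a single point on those geometries. How high does the saddle point lie? What do two further levels give on those geometries, and what reaction energy belongs to each level?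

What follows is electronic energy at B3LYP-D3(BJ)/def2-SVP in the gas phase wherever nothing else is named, with each barrier counted from the reactant at its lowest located minimum. The migration of C9 from C4 to N3 costs a barrier of 41.1 kcal/mol in electronic energy above the reactant at its lowest located minimum at B3LYP-D3(BJ)/def2-SVP in the gas phase. A single point with another functional and the basis set of the geometry gives a barrier of 46.0 kcal/mol in electronic energy above the reactant at its lowest located minimum at PBE0-D3(BJ)/def2-SVP//B3LYP-D3(BJ)/def2-SVP in the gas phase. A single point with a different functional and a different basis set gives a barrier of 36.2 kcal/mol in electronic energy above the reactant at its lowest located minimum at M06-2X/def2-TZVP//B3LYP-D3(BJ)/def2-SVP in the gas phase.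

Now the two ends of the step, with the azide on one side and dinitrogen plus the isocyanate on the other. The level of the geometry gives a -44.2 kcal/mol reaction energy in electronic energy between the separate, relaxed molecules of the two sides at B3LYP-D3(BJ)/def2-SVP in the gas phase. The first single point gives a -40.2 kcal/mol reaction energy in electronic energy between the separate, relaxed molecules of the two sides at PBE0-D3(BJ)/def2-SVP//B3LYP-D3(BJ)/def2-SVP in the gas phase. The second single point gives a -53.0 kcal/mol reaction energy in electronic energy between the separate, relaxed molecules of the two sides at M06-2X/def2-TZVP//B3LYP-D3(BJ)/def2-SVP in the gas phase.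

What size has each shift in the barrier? For the first single point, set against B3LYP-D3(BJ)/def2-SVP, PBE0-D3(BJ)/def2-SVP//B3LYP-D3(BJ)/def2-SVP raises the barrier, counted from the reactant at its lowest located minimum, by 4.9 kcal/mol, both in electronic energy in the gas phase. For the second single point, set against B3LYP-D3(BJ)/def2-SVP, M06-2X/def2-TZVP//B3LYP-D3(BJ)/def2-SVP lowers the barrier, counted from the reactant at its lowest located minimum, by 4.9 kcal/mol, both in electronic energy in the gas phase.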